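`[NH:3]=[CH2:9].C[CH2:7][CH:1](C)[NH2:4]`

You have four bonds to make or break, C9-C7, N3-H4, C7-C1 and H4-N4, and they all stand in this reaction: `[NH:3]=[CH2:9].C[CH2:7][CH:1](C)[NH2:4]>>[H]/[N:4]=[CH:1]\C.C[CH2:7][CH2:9][NH2:3]`. The steps of one class all share one pattern of changing bonds between the same elements; in this step a carbon-carbon bond forms, a hydrogen-nitrogen bond forms, a carbon-carbon bond breaks, a hydrogen-nitrogen bond breaks, a carbon-nitrogen single bond becomes a double bond and a carbon-nitrogen double bond becomes a single bond; the members are steps that start from two molecules, taken from a public data set and computed anew. The sorting looks at the changing bonds and at which of them share an atom, at nothing beyond in the molecules; the members hold up to 10 non-hydrogen atoms.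

What are the two molecules? On one side you have methanimine, `[CH2:9]=[NH:3]`: C9 carries two hydrogens and a double bond to N3, and N3 carries one hydrogen. On the other side you have sec-butylamine, `C[CH2:7][CH:1](C)[NH2:4]`. Its C1 carries a methyl group, one hydrogen, the amine nitrogen N4 and C7, and C7 is the methylene of an ethyl group. N4 has two hydrogens, and H4 is one of them.

Which bonds change, and how? C7-C1 breaks and C9-C7 forms, which puts the ethyl group on C9. H4-N4 breaks and N3-H4 forms, which puts H4 on N3. C1-N4 rises to a double bond, and C9-N3 drops to a single bond. At the saddle point the reacting atoms form a ring of six atoms: C9, C7, C1, N4, H4 and N3. What do you get? You get ethanimine, `[H]/[N:4]=[CH:1]\C`, whose new double bond joins C1, now bearing a methyl group and one hydrogen, to N4, now bearing one hydrogen. You also get propylamine, `C[CH2:7][CH2:9][NH2:3]`, whose new C9-C7 bond gives a chain of three carbons with N3 on its end, and N3 now bears two hydrogens.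

One level throughout, B3LYP-D3(BJ)/def2-SVP, geometries and harmonic frequencies included; 298.15 K, ideal gases at 1 atm each; in this class two molecules meet at the saddle point; each barrier is taken from the separated molecules. To the electronic barrier are added the changes in zero-point energy and thermal enthalpy and the entropy term, which is minus the temperature times the change in entropy. This step's barrier goes from 66.6 kcal/mol in electronic energy to 75.1 kcal/mol in free energy: by +8.5 kcal/mol. By itself the entropy term is +11.1 kcal/mol: two molecules that moved freely are one unit at the saddle point, and that motion is now vibration. +10.5 kcal/mol is the median correction over 91 of the class's steps, and +8.4 kcal/mol to +11.7 kcal/mol holds four in five of them; the step told here lies inside that range. On a further step of the class add 10.5 kcal/mol to the electronic barrier and keep a margin of 2.1 kcal/mol: that held in at least four of five counted steps. For this step the sum is 77.1 kcal/mol, the computed barrier 75.1 kcal/mol: a gap of 2.0 kcal/mol, inside the margin. With the geometries unchanged, a better level, ωB97M-V/def2-TZVP, gives this step an electronic barrier of 78.1 kcal/mol.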